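Look at the two rings as drawn, `CCO[C:6]1=[C:2](Cl)[C:5](=[O:7])[C:8](=[O:3])[O:1]1` and `CC(C)[C:6]1=[C:2](Cl)[C:5](=[O:7])[C:8](=[O:3])[O:1]1`. Each is a five-membered ring with two adjacent carbonyl groups. Walk round it from the ring oxygen O1: C8 and C5 carry the carbonyl oxygens O3 and O7, C2 carries chlorine, and C6 carries the group you are asked about, ethoxy in one member and isopropyl in the other. What leaves? C8 departs with O3 as carbon monoxide, so O1-C8 and C8-C5 break. The whole change for the ethoxy member is `CCO[C:6]1=[C:2](Cl)[C:5](=[O:7])[C:8](=[O:3])[O:1]1>>CCO[C:6]([C:2](Cl)=[C:5]=[O:7])=[O:1].[C-:8]#[O+:3]`. Where does the varied group sit, then? It sits on C6, an atom that is itself involved in the bond changes: O1-C6 rises to a double bond and C2-C6 drops to a single bond, while elsewhere C2-C5 rises to a double bond and C8-O3 to a triple bond.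

What would you expect from the structures alone? The forecaster reasoned that the new carbonyl at C6 would be an ester carbonyl in the ethoxy member. It expected that carbonyl to stabilise the transition state. It reasoned that the isopropyl member would form a plain ketone carbonyl with no such help. It judged that this gain should outweigh the push-pull conjugation given up in the ethoxy reactant. The forecaster expected the ethoxy member to have the lower barrier, by a gap it guessed ahead of any calculation.

What follows is electronic energy at ωB97M-V/def2-TZVP on geometries from B3LYP-D3(BJ)/def2-SVP in the gas phase wherever nothing else is named, with each barrier counted from the reactant at its lowest located minimum. As to which member sits where, the blind forecast that the ethoxy member would have the lower barrier holds: the barrier in electronic energy above the reactant at its lowest located minimum at ωB97M-V/def2-TZVP//B3LYP-D3(BJ)/def2-SVP in the gas phase for the isopropyl member, 31.0 kcal/mol, is higher than that for the ethoxy member, 20.1 kcal/mol. The blind forecast of 2.0 kcal/mol for the gap by which the ethoxy member would lie below the other, both barriers taken in electronic energy above the reactant at its lowest located minimum at ωB97M-V/def2-TZVP//B3LYP-D3(BJ)/def2-SVP in the gas phase, came out 8.9 kcal/mol too small. From one member to the other, the barrier in electronic energy above the reactant at its lowest located minimum at ωB97M-V/def2-TZVP//B3LYP-D3(BJ)/def2-SVP in the gas phase of the ethoxy member lies 10.9 kcal/mol below that of the isopropyl member.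

Now to the transition states: what does each look like? By bond order is meant the Wiberg bond order in the IAO basis, at B3LYP-D3(BJ)/def2-SVP. Start at O1-C8, the bond from the leaving carbon to the oxygen beside C6: the share of its change in bond order that O1-C8 has made at the transition state of the isopropyl member, 81%, and that at the transition state of the ethoxy member, 79%, are about the same. Then take C8-C5, the other bond to the leaving carbon: the share of its change in bond order that C8-C5 has made at the transition state of the ethoxy member, 57%, is smaller than that at the transition state of the isopropyl member, 66%. How do the two bonds stand within the ethoxy member? At the transition state of the ethoxy member, O1-C8 is further along than C8-C5. For the pair of them, the mean share of their change in bond order that the two breaking bonds have made at the transition state of the isopropyl member, 74%, is larger than that at the transition state of the ethoxy member, 68%. How evenly do they change? The synchronicity at the transition state of the ethoxy member, 0.83, is smaller than that at the transition state of the isopropyl member, 0.90. Where on the path does the saddle point stand? The transition state is late in both members.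

And where does the step end, once carbon monoxide has gone? The reaction energy in electronic energy between the separate, relaxed molecules of the two sides at ωB97M-V/def2-TZVP//B3LYP-D3(BJ)/def2-SVP in the gas phase for the ethoxy member, 6.7 kcal/mol, is lower than that for the isopropyl member, 19.0 kcal/mol. How far does the effect hang on the level? The barrier in electronic energy above the reactant at its lowest located minimum at B3LYP-D3(BJ)/def2-SVP in the gas phase for the isopropyl member, 30.7 kcal/mol, is higher than that for the ethoxy member, 20.8 kcal/mol.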